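On seeing `c1([c:7]([O-:3])cccc1)CN1C[C@H](N(C(=O)C)c2ccccc21)C1CC1.C[CH2:5][Br:1]>>C(N1C[C@@H](C2CC2)N(C(C)=O)c2ccccc21)c1[c:7]([O:3][CH2:5]C)cccc1.[Br-:1]`, the forecaster reasoned that O3 would attack C5 from the back and expel bromide. The step is a substitution of halide by an aryloxide. As drawn, the substrate carries its formal negative charge on O3, which is bonded to the ring carbon C7, and the bromoethane bears Br1 on its methylene carbon C5. Between the two sides of the reaction, O3-C5 forms and C5-Br1 breaks.

The forecaster pictured the barrier as a climb from a bound pair of partners and not from separated ones. It reasoned that the aryloxide oxygen would be a fairly weak nucleophile because its charge is spread into the ring. The methyl group on C5 was thought to add some hindrance and to raise the barrier compared with a methyl halide. The forecaster judged bromide to be a good leaving group. The step should clearly release energy, though less than with an alkoxide. Because of that release, the forecaster expected a transition state somewhat on the early side. The carbon-bromine bond should be stretched there beyond its normal length, and the forming carbon-oxygen bond should be long against its final value. The forecaster concluded with one figure for the barrier and one for each of these two distances.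

The energies and coordinates were produced by OrbMol v2, which is a neural network potential. Energies are gas-phase electronic energy, counted from the two partners' complex, save where noted. The discussion rests on three pictures set side by side: the reactant side, the saddle point and the product side. The height comes first. For this step the optimised structures give a barrier that comes to 17.0 kcal/mol. The blind forecast of 15.0 kcal/mol for the barrier came out 2.0 kcal/mol too low. The path was followed from one starting conformer.

What does the saddle point look like? Its geometry has O3-C5-Br1 at 164° at the transition state. How far have the bonds changed there? GFN2-xTB gave charges and Wiberg bond orders. The saddle point carries a bond order of 0.33 for O3-C5 at the saddle, beside a bond order of 0.52 for C5-Br1. Then comes C7-O3, the bond from the ring to the oxygen, with a bond order of 1.32 for C7-O3. As for the two partners, the substrate has given up charge at the saddle point, and the bromoethane has taken up charge at the transition state.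

Now the distances themselves, one bond at a time. The bromoethane has C5-Br1 of length 1.97 Å at the path's reactant end. Next comes a C5-Br1 distance of 2.44 Å at the saddle. The forecast of 2.33 Å for C5-Br1 turned out 0.11 Å too short. On the oxygen side the product has an O3-C5 length of 1.44 Å at the product end of the path, set against an O3-C5 distance of 2.07 Å at the transition state. The forecast of 2.00 Å for O3-C5 ended up 0.07 Å too short. The potential stands in for ωB97M-V/def2-TZVPD.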